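Reading the drawing comes first: `N1[C@@H](CCCC1)[C@@H]1C[C@H](C(=O)O)[C@@H]2CCCC[N:3]2C1.[CH3:2][Br:6]>>O=C(O)[C@H]1C[C@@H]([C@@H]2CCCCN2)C[N@@+:3]2([CH3:2])CCCC[C@@H]12.[Br-:6]`. The substrate has two six-membered rings fused along one edge. N3 is one of the two fusion atoms; it carries three carbons and no hydrogen. One of those carbons is the other fusion atom, and the ring carbon next to it holds the carboxylic acid group. A piperidine ring hangs on the far side of the ring system, and its nitrogen bears a hydrogen and has no label in the reaction. C2 is a methyl carbon with Br6 on it. In the product N3 holds a fourth carbon and a positive charge, and bromide is a separate anion. N3-C2 forms and C2-Br6 breaks. In kind, the step is a substitution of halide by a tertiary amine.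

How high is the barrier for this step, and which of its possible figures is meant? One note on the numbers: counting starts at the isolated molecules, with gas-phase electronic energy, if nothing else is said. Both energies and geometries were produced by the neural network potential OrbMol v2. On that footing the step carries a 20.5 kcal/mol barrier in electronic energy above the separate molecules. The path was followed from one initial conformer.

What happens to that figure once vibrations, temperature and pressure enter the count? In the treatment of low modes after Grimme, each vibration's entropy lies between that of a harmonic oscillator and that of a free rotor, nearer the rotor the softer the vibration, while zero-point energy and enthalpy stay harmonic. Free energy (1 atm, 298 K, low modes after Grimme) instead of electronic energy raises the barrier from the separate molecules by 13.5 kcal/mol. The step then carries a 34.0 kcal/mol barrier in free energy above the separated molecules.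

And from where is the barrier counted? The two reactants can also be taken as a pair that has come together. Taken that way, the step carries a 23.9 kcal/mol barrier in electronic energy above the two partners' complex. Put side by side, the electronic barrier is 3.4 kcal/mol higher from the two partners' complex than from the separate molecules. In free energy the same saddle point shows a 27.4 kcal/mol barrier in free energy above the complex of the two partners. The potential imitates ωB97M-V in def2-TZVPD.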